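I start with the drawing. One partner is common to both reactions: `FC(F)[C:5]#[N+:7][S-:4]`. It has a difluoromethyl group on C5, and C5 is linked through N7 to S4. The ethoxy partner is `CCO[CH:8]=[C:2](C)C`, and the cyanomethyl partner is `C[C:2](C)=[CH:8]CC#N`. Both have two methyl groups on C2, and I set those aside. The one change is the group on C8. In the ethoxy member the oxygen is bonded directly to C8. In the cyanomethyl member a methylene carbon stands between C8 and the cyano group.

The ethoxy reaction as drawn is `FC(F)[C:5]#[N+:7][S-:4].CCO[CH:8]=[C:2](C)C>>CCO[C@@H:8]1[S:4][N:7]=[C:5](C(F)F)[C:2]1(C)C`. C5-C2 forms. S4-C8 forms. A ring closes through C2, C5, N7, S4 and C8. The changed group therefore sits on an atom that gains a bond.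

The forecaster reasoned from these structures alone. It reasoned that the difluoromethyl group would make C5 the electrophilic end. The forecaster thought the cyano group would pull only weakly from one carbon away. It reasoned that the oxygen on C8 would feed its lone pair into the double bond and would concentrate nucleophilic character on C2. The forecaster expected the ethoxy member to have the lower barrier and guessed a size for the gap.

Barriers are counted from the separated molecules; unless something else is named they are given in electronic energy, in the gas phase, at ωB97M-V/def2-TZVP//B3LYP-D3(BJ)/def2-SVP. The blind forecast that the ethoxy member would have the lower barrier holds: the barrier in electronic energy above the separated molecules at ωB97M-V/def2-TZVP//B3LYP-D3(BJ)/def2-SVP in the gas phase for the cyanomethyl member, 8.1 kcal/mol, is higher than that for the ethoxy member, 5.3 kcal/mol. On the size of the gap, the blind forecast of 3.0 kcal/mol for the gap by which the ethoxy member would lie below the other, both barriers taken in electronic energy above the separated molecules at ωB97M-V/def2-TZVP//B3LYP-D3(BJ)/def2-SVP in the gas phase, came out 0.2 kcal/mol too large, which counts as a hit. In the calculation, the barrier in electronic energy above the separated molecules at ωB97M-V/def2-TZVP//B3LYP-D3(BJ)/def2-SVP in the gas phase of the ethoxy member lies 2.8 kcal/mol below that of the cyanomethyl member.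

Now I go to the two transition states, one bond at a time. The group sits on C8. The bond I take up now is S4-C8. Bond orders are Wiberg bond orders in the IAO basis, at B3LYP-D3(BJ)/def2-SVP. S4-C8 at the transition state of the cyanomethyl member, 2.81 Å, is shorter than that bond at the transition state of the ethoxy member, 3.15 Å. The share of its change in bond order that S4-C8 has made at the transition state of the cyanomethyl member, 24%, is larger than that at the transition state of the ethoxy member, 16%.

The other forming bond is C5-C2. The share of its change in bond order that C5-C2 has made at the transition state of the cyanomethyl member, 28%, and that at the transition state of the ethoxy member, 29%, are about the same. The calculation has a C5-C2 distance of 2.27 Å at the transition state of the cyanomethyl member and a C5-C2 distance of 2.24 Å at the transition state of the ethoxy member.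

I step back and place the whole saddle point on the path. The transition state is early in both members.

Now I look at where the step ends. For the two products, the reaction energy in electronic energy between the separate, relaxed molecules of the two sides at ωB97M-V/def2-TZVP//B3LYP-D3(BJ)/def2-SVP in the gas phase for the cyanomethyl member, -59.6 kcal/mol, and that for the ethoxy member, -59.6 kcal/mol, are about the same.

I check the pair once more with the energies from the geometry calculation. The barrier in electronic energy above the separated molecules at B3LYP-D3(BJ)/def2-SVP in the gas phase for the ethoxy member, -2.2 kcal/mol, is lower than that for the cyanomethyl member, 1.9 kcal/mol.

One question remains. How does the S4-C8 distance at the transition state go with the barrier?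

In this pair the lower barrier in electronic energy above the separated molecules at ωB97M-V/def2-TZVP//B3LYP-D3(BJ)/def2-SVP in the gas phase goes with the longer S4-C8 distance at the transition state.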